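Student: Which bonds have to be made and which broken on the way across `ClC=[C:6]=[O:3].O=[C:2]=[CH:4]C(F)(F)F>>O=[C:2]1[O:3]/[C:6](=C\Cl)[C@H:4]1C(F)(F)F`?

Tutor: Two bonds have to be made, C4-C6 and C2-O3. The step drawn here, read from left to right, is a [2+2] cycloaddition of two ketenes to a 4-alkylidene beta-lactone (the diketene type). On the left stand two separate ketenes, each with a carbon at the centre of two cumulated double bonds. The chloroketene `[O:3]=[C:6]=CCl` brings C6 as that central carbon and O3 as its oxygen. The trifluoromethylketene `O=[C:2]=[CH:4]C(F)(F)F` brings C2 as its central carbon and C4 as the end carbon, the one that bears the trifluoromethyl group. On the right stands one molecule, `O=[C:2]1[O:3]/[C:6](=C\Cl)[C@H:4]1C(F)(F)F`, whose ring has four members. The new bond C4-C6 joins the end carbon of one ketene to the central carbon of the other. The new bond C2-O3 joins the central carbon of that same ketene to the oxygen of its partner. Nothing on the left is cut into separate pieces: C4-C2 drops to a single bond, and C6-O3 drops to a single bond. C4 is drawn as a stereocentre in the product. The chlorine atom stands on the carbon outside the ring that is double-bonded to C6, and that double bond is drawn with a defined geometry. The carbonyl oxygen on C2 lies outside the ring, and O3 becomes the ring oxygen.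

Throughout this class two molecules become one; geometries, harmonic frequencies and energies are all computed at B3LYP-D3(BJ)/def2-SVP in the gas phase; a reaction energy here is the product side's energy less the reactant side's, taken between the separate, relaxed molecules of the two sides; 298.15 K, every species an ideal gas at 1 atm. This step's reaction energy: -32.6 kcal/mol in electronic energy, -14.9 kcal/mol in free energy; the correction is +17.7 kcal/mol. The entropy term alone comes to +14.5 kcal/mol: the product is one molecule where two moved and turned freely, and that motion is now vibration; the remaining +3.2 kcal/mol of the correction comes from zero-point energy and thermal enthalpy. Whatever the class, over 22,021 computed steps in which two molecules become one, the largest with 28 non-hydrogen atoms, the median correction is +18.1 kcal/mol, four in five from +16.1 kcal/mol to +19.7 kcal/mol; where no class is known, add 18.1 kcal/mol to the electronic reaction energy and keep a margin of 2.0 kcal/mol. That margin comes from the classes counted, most of them cycloadditions, and does not hold for every class: many steps that join two molecules add only about 15 kcal/mol. Narrowed to this class (134 counted steps) the median correction is +17.4 kcal/mol and four in five fall between +16.9 kcal/mol and +18.1 kcal/mol; the step told here stands inside that range. The reaction energy in free energy of a further step of this class is estimated by its electronic reaction energy plus 17.4 kcal/mol, the margin being 0.7 kcal/mol, that range's farthest reach from its median; such a margin covers the correction alone and says nothing of how accurate either reaction energy is. For this step the coarser estimate is -14.5 kcal/mol, the computed value -14.9 kcal/mol: 0.4 kcal/mol away, inside the coarser rule's margin of 2.0 kcal/mol. The class's rule yields -32.6 kcal/mol plus 17.4 kcal/mol, that is -15.2 kcal/mol, and leaves 0.3 kcal/mol to the computed -14.9 kcal/mol: inside the class's margin of 0.7 kcal/mol; on this step the class's rule is the closer of the two.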